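`N#CC[N:6]=[N+:2]=[N-:5].C[Se][CH:1]=[CH2:4]`

Let us start with the ring of five atoms in which everything happens: N5, N2 and N6 from the azide, C4 and C1 from the alkene. At the saddle point these five reacting atoms close into a ring, and no atom outside it changes a bond.

We write the two molecules side by side. The azide is `N#CC[N:6]=[N+:2]=[N-:5]`, where N6 carries the cyanomethyl group, N2 is the central nitrogen with the formal positive charge and N5 is the terminal nitrogen with the formal negative charge. The alkene is `C[Se][CH:1]=[CH2:4]`, where C1 carries the methylselanyl group and C4 is the methylene end. The product is `C[Se][C@@H:1]1[N:5]=[N:2][N:6](CC#N)[CH2:4]1`. Reading across, N6-C4 forms and N5-C1 forms, two new bonds in the same step. C4-C1 and N6-N2 each drop to a single bond. The substituted nitrogen ends up next to the methylene carbon, and the selenium-bearing carbon ends up next to N5.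

The saddle point and the minima on both sides were optimised at B3LYP-D3(BJ)/def2-SVP in the gas phase; every other level we look at is a single point on those structures. Before any energy goes on the board we fix our convention: unless something else is named, an energy here is an electronic energy at B3LYP-D3(BJ)/def2-SVP in the gas phase, and a barrier is counted from the separated molecules.

Now the questions. How high is the barrier? And what does that number do when we hand the same structures to another level? We have five other levels, and we take the shifts before the barriers.

We begin by leaving out the dispersion term: in electronic energy in the gas phase, the change from B3LYP-D3(BJ)/def2-SVP to B3LYP/def2-SVP//B3LYP-D3(BJ)/def2-SVP raises the barrier, counted from the separated molecules, by 6.5 kcal/mol. Next we keep the dispersion term and swap the basis set: in electronic energy in the gas phase, the change from B3LYP-D3(BJ)/def2-SVP to B3LYP-D3(BJ)/6-31G(d)//B3LYP-D3(BJ)/def2-SVP lowers the barrier, counted from the separated molecules, by 2.1 kcal/mol.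

Then we go through the remaining names one after another. For the next one, in electronic energy in the gas phase, the change from B3LYP-D3(BJ)/def2-SVP to PBE0-D3(BJ)/def2-SVP//B3LYP-D3(BJ)/def2-SVP moves the barrier, counted from the separated molecules, by 0.1 kcal/mol, which counts as about the same. With the triple-zeta pair we reach the end of the list. Here, in electronic energy in the gas phase, the change from B3LYP-D3(BJ)/def2-SVP to M06-2X/def2-TZVP//B3LYP-D3(BJ)/def2-SVP raises the barrier, counted from the separated molecules, by 8.6 kcal/mol. And finally, in electronic energy in the gas phase, the change from B3LYP-D3(BJ)/def2-SVP to ωB97M-V/def2-TZVP//B3LYP-D3(BJ)/def2-SVP raises the barrier, counted from the separated molecules, by 6.0 kcal/mol.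

What about the other side of the step, the energy of ring formation? At the geometry's own level we find a reaction energy in electronic energy between the separate, relaxed molecules of the two sides at B3LYP-D3(BJ)/def2-SVP in the gas phase that comes to -30.4 kcal/mol. The triple-zeta single points give a reaction energy in electronic energy between the separate, relaxed molecules of the two sides at M06-2X/def2-TZVP//B3LYP-D3(BJ)/def2-SVP in the gas phase that comes to -29.8 kcal/mol and a reaction energy in electronic energy between the separate, relaxed molecules of the two sides at ωB97M-V/def2-TZVP//B3LYP-D3(BJ)/def2-SVP in the gas phase that comes to -33.1 kcal/mol.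

That leaves the barriers themselves, written out in a row for this one saddle point: with the saddle point and the minima on both sides kept as optimised at B3LYP-D3(BJ)/def2-SVP, the barrier in electronic energy above the separated molecules in the gas phase comes to 13.7 kcal/mol at B3LYP-D3(BJ)/def2-SVP, 20.2 kcal/mol at B3LYP/def2-SVP, 11.6 kcal/mol at B3LYP-D3(BJ)/6-31G(d), 22.3 kcal/mol at M06-2X/def2-TZVP, 13.8 kcal/mol at PBE0-D3(BJ)/def2-SVP and 19.7 kcal/mol at ωB97M-V/def2-TZVP.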